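How high is the barrier of this reaction, and what margin do I keep on a further reaction of its class?

Begin with the structures as drawn, `N#Cc1cccc(/[CH:8]=[CH:2]/[CH2:7][B:4]2OCCO2)c1>>N#Cc1cccc([C@@H:8]([CH:2]=[CH2:7])[B:4]2OCCO2)c1`, and with the groups at the labelled atoms. C8 carries one hydrogen and a benzene ring, and that ring bears a cyano group in the meta position. C8 is joined by a double bond, drawn trans, to C2, which carries one hydrogen. C2 is joined by a single bond to C7, a methylene carbon. C7 holds B4, and the two remaining neighbours of B4 are oxygens. Those oxygens are linked through a two-carbon bridge. So the boron stands in a ring of five atoms: boron, two oxygens and two carbons.

As drawn, from left to right, this step is a 1,3-borotropic shift of an allylboron compound.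

Now take the changes one bond at a time. B4-C8 forms, a new bond from boron to the carbon that holds the benzene ring. B4-C7 breaks. C7-C2 rises to a double bond. C2-C8 drops to a single bond. One molecule stands on each side of the arrow, and the two are isomers. No hydrogen changes its atom: C8 and C2 carry one each and C7 carries two, on both sides. The boron ring and the cyano group are drawn the same on both sides.

What is new in the product is the bond from boron to C8, and a vinyl group made of C2 and C7 on that same carbon, with C7 as its terminal methylene. C8 now bears four different groups: hydrogen, the benzene ring, boron and vinyl. It is a stereocentre, drawn as one configuration.

Both barriers count from the reactant at its lowest located minimum, at B3LYP-D3(BJ)/def2-SVP, with geometries and harmonic frequencies of that level, as an ideal gas at 298.15 K and 1 atm; in this class one molecule passes through the saddle point. A Gibbs free energy of activation adds to the electronic barrier the changes in zero-point energy, thermal enthalpy and, times minus the temperature, entropy. The barrier goes from 41.8 kcal/mol in electronic energy to 43.6 kcal/mol in free energy: by +1.8 kcal/mol. By itself the entropy term is +3.5 kcal/mol: on one molecule's way to the saddle point, translation and nearly all rotation stay as they were. 131 reactions counted for the class: a median correction of +2.8 kcal/mol, four in five between +1.4 kcal/mol and +4.1 kcal/mol; here it lies inside that range. Among these reactions a correction of +2.8 kcal/mol brought the electronic barrier to the one in free energy, within a margin of 1.4 kcal/mol, in at least four cases in five. For this reaction the sum is 44.6 kcal/mol, the computed barrier 43.6 kcal/mol: a gap of 1.0 kcal/mol, inside the margin.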